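In `Fc1cccc(-c2cc[n:8][c:7]([N:2]=[N+:4]=[N-:1])c2)c1>>Fc1cccc(-c2cc[n:8]3[n:1][n:4][n:2][c:7]3c2)c1`, one bond has to be made, N8-N1, and none has to be broken; C7-N2, N2-N4 and N4-N1 stay bonded and change in bond order. As drawn, from left to right, this step is an azide-tetrazole ring closure.

The reactant is a pyridine with two substituents. N8 is the ring nitrogen, bonded to two ring carbons and carrying no substituent. One of those two carbons is C7, which holds the azide group through N2, so the atom bearing the azide group stands directly beside N8 in the ring. The azide group is a chain of three nitrogen atoms in the order N2, N4, N1. As drawn, the middle atom N4 has a formal positive charge and the terminal atom N1 a formal negative charge. N1 is bonded to N4 alone and is the free end of the chain. The second substituent is a fluorophenyl group, with its fluorine meta to the bond that joins the two rings. It stands on the ring carbon para to N8, one ring atom removed from C7. None of its atoms carries a label, and none of its bonds is among those that change.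

The product holds a new five-membered ring made of N8, N1, N4, N2 and C7, four nitrogen atoms and one carbon. This ring shares N8 and C7 with the six-membered ring. N8 now bears three ring bonds, N1 is bonded to both N8 and N4, and the drawn structure has no formal charges.

Counted from the reactant at its lowest located minimum: electronic energies, gas phase, geometries from B3LYP-D3(BJ)/def2-SVP throughout. 20.6 kcal/mol at B3LYP-D3(BJ)/def2-SVP, 20.6 kcal/mol at B3LYP-D3(BJ)/def2-TZVP: this step's barrier moves by 0.0 kcal/mol between the two. Its class, 355 steps computed alike, has a median of -0.1 kcal/mol for that change, with eight of ten from -0.5 kcal/mol to +0.7 kcal/mol: this step lies inside that span. A small median move, -0.1 kcal/mol: on a next step of this class computed alike allow for 0.8 kcal/mol around the barrier at B3LYP-D3(BJ)/def2-SVP with the median added: so near the sum came to the barrier at B3LYP-D3(BJ)/def2-TZVP in eight of ten or more of these steps. This step's own sum, 20.5 kcal/mol, misses its barrier at B3LYP-D3(BJ)/def2-TZVP by 0.1 kcal/mol: within the allowance.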